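The drawn reaction, `O=c1o[cH:1][cH:7][cH:8][cH:9]1.O=[N+]([O-])/[CH:4]=[CH:2]/C(F)(F)F>>O=C1O[C@H:1]2[CH:7]=[CH:8][C@@H:9]1[C@@H:2](C(F)(F)F)[C@@H:4]2[N+](=O)[O-]`, puts a ring oxygen next to C1, a ring carbonyl carbon next to C9, a nitro group on C4 and a trifluoromethyl group on C2. The step drawn here, read from left to right, is a Diels-Alder reaction of a 2-pyrone with an alkene.

On the left stand two molecules. The pyrone, `O=c1[cH:9][cH:8][cH:7][cH:1]o1`, is a six-membered ring of five carbons and one oxygen, and its carbonyl carbon is one of those ring atoms. C1, C7, C8 and C9 each carry one hydrogen. The alkene partner, `O=[N+]([O-])/[CH:4]=[CH:2]/C(F)(F)F`, is drawn trans, with the nitro group and the trifluoromethyl group on opposite sides of its C2-C4 double bond.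

On the right stands one molecule, `O=C1O[C@H:1]2[CH:7]=[CH:8][C@@H:9]1[C@@H:2](C(F)(F)F)[C@@H:4]2[N+](=O)[O-]`, a bridged bicyclic lactone. Two bonds form: C9-C2 and C1-C4. The carbon bearing the trifluoromethyl group is now attached to the carbon beside the carbonyl, and the carbon bearing the nitro group is attached to the carbon beside the ring oxygen. No bond breaks outright. C2-C4 drops to a single bond. C7-C1 and C9-C8 each drop to a single bond as well, and C8-C7 rises to a double bond. C1 and C9 are now the bridgeheads, linked by three bridges: the carbonyl carbon with the ring oxygen, C7 with C8, and C2 with C4. The product is drawn with a defined configuration at C1, C2, C4 and C9, and each of these carbons keeps one hydrogen.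

In this class two molecules become one; both reaction energies are differences between the separate, relaxed molecules of the two sides, product side less reactant side; a single level serves throughout, B3LYP-D3(BJ)/def2-SVP in the gas phase, for geometries and harmonic frequencies too. This step has an electronic reaction energy of -30.9 kcal/mol; with zero-point energy it stands at -26.5 kcal/mol: a correction of +4.4 kcal/mol. Zero-point energy is what vibrations hold even at absolute zero; two molecules end as one, so free motion has turned into further vibrations, and the product side holds more zero-point energy. For the 22,029 computed steps of whatever class in which two molecules become one, the largest with 28 non-hydrogen atoms, the corrections centre on a median of +4.5 kcal/mol, with four in five between +3.4 kcal/mol and +5.6 kcal/mol; for a step whose class is not counted, that gives: electronic reaction energy plus 4.5 kcal/mol, margin 1.1 kcal/mol. That count is mostly of cycloadditions, though, and a whole class of any kind can lie outside its margin. Narrowed to this class (317 counted steps) the median correction is +4.5 kcal/mol and four in five fall between +4.1 kcal/mol and +4.9 kcal/mol; this step's own correction lies inside that range. To estimate the reaction energy with zero-point energy of a further step of this class, add 4.5 kcal/mol to its electronic reaction energy and allow 0.4 kcal/mol (how far that range reaches from its median); both margins are on the correction between the two kinds of energy, neither on the level's own error. For this step the count of molecules alone leads to -26.4 kcal/mol, the calculation to -26.5 kcal/mol: a gap of 0.1 kcal/mol, inside the count's margin of 1.1 kcal/mol. By the class's median, -30.9 kcal/mol plus 4.5 kcal/mol, the estimate for this step is -26.4 kcal/mol: a gap of 0.1 kcal/mol to the computed -26.5 kcal/mol, inside the class's margin of 0.4 kcal/mol; the two estimates are equally close.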